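The forecaster thought of one thing on seeing the structures: an azo bridge leaving as dinitrogen. I write the step down before going on: `CCC[C@H]1C[C@H:4]2[CH:6]=[N:9][C@:5]1(C)[N:7]=[N:3]2>>CCC[C@H]1C[CH:4]=[CH:6][N:9]=[C:5]1C.[N:3]#[N:7]`.

I read the reactant now. C4 and C5 are the bridgeheads. N7 and N3 form one bridge, joined by a double bond. C6 and N9 form a second bridge, also joined by a double bond. A methylene and a carbon bearing a propyl group form the third. C5 also carries a methyl group.

Next, the bonds. C5-N7 breaks. N3-C4 breaks. C5-N9 rises to a double bond. C4-C6 rises to a double bond. C6-N9 drops to a single bond. N7-N3 rises to a triple bond, and N7 and N3 leave as dinitrogen. What stays behind is `CCC[C@H]1CC=CN=C1C`. I commit to that bookkeeping and move on.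

The forecaster reasoned from related azo losses in bridged frameworks. It expected the conjugated product to lower the barrier somewhat. It expected the substitution at C5 to lower it as well.

The forecaster judged the two breaking bonds to be unequal. Stretching C5-N7 should build positive or radical character at C5. That centre should be well stabilised by its methyl group and N9. C4 should get less help from C6. The forecaster concluded that C5-N7 should be the longer bond at the transition state. It expected N3-C4 to trail, with both bonds considerably stretched.

The forecaster reasoned that the large driving force of forming dinitrogen should pull the transition state toward the reactant side. It reasoned that the stretching should pull the other way. It concluded that the transition state should be central.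

I leave the reasoning there and turn to the calculation. Energies come first. Barriers are counted from the reactant at its lowest located minimum; unless something else is named they are given in free energy (harmonic, 1 atm), in the gas phase, at ωB97M-V/def2-TZVP//B3LYP-D3(BJ)/def2-SVP. I want the balance of the whole step before the climb. For the two sides I have a reaction energy in free energy (harmonic, 1 atm) between the separate, relaxed molecules of the two sides at ωB97M-V/def2-TZVP//B3LYP-D3(BJ)/def2-SVP in the gas phase that comes to -49.5 kcal/mol.

Now the climb itself. In the calculation, the barrier in free energy (harmonic, 1 atm) above the reactant at its lowest located minimum in the gas phase, always with the saddle point and the minima on both sides as optimised at B3LYP-D3(BJ)/def2-SVP, comes to 5.2 kcal/mol at B3LYP-D3(BJ)/def2-SVP, 5.1 kcal/mol at B3LYP-D3(BJ)/6-31G(d), 7.7 kcal/mol at M06-2X/6-311+G(d,p), 8.7 kcal/mol at PBE0-D3(BJ)/def2-SVP and 9.1 kcal/mol at ωB97M-V/def2-TZVP. The blind forecast of 28.0 kcal/mol for the barrier in free energy (harmonic, 1 atm) above the reactant at its lowest located minimum at ωB97M-V/def2-TZVP//B3LYP-D3(BJ)/def2-SVP in the gas phase was 18.9 kcal/mol too high.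

What does a continuum medium do to that climb? I take the nonpolar case and then the polar one. Going from the gas phase to the SMD (solvation model based on density) continuum model of toluene at B3LYP-D3(BJ)/def2-SVP, in electronic energy, raises the barrier, counted from the reactant at its lowest located minimum, by 1.2 kcal/mol. Going from the gas phase to the SMD (solvation model based on density) continuum model of acetonitrile at B3LYP-D3(BJ)/def2-SVP, in electronic energy, raises the barrier, counted from the reactant at its lowest located minimum, by 2.4 kcal/mol.

Geometry is my next question. I take C5-N7 and follow it along the path. The optimised structures run from a C5-N7 distance of 1.52 Å at the reactant end of the path to a C5-N7 distance of 1.81 Å at the transition state. The forecast of 2.20 Å for C5-N7 was 0.39 Å too long.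

The other breaking bond gets the same treatment. The path runs from an N3-C4 distance of 1.51 Å at the reactant end of the path to an N3-C4 distance of 1.83 Å at the transition state. The forecast of 1.95 Å for N3-C4 was 0.12 Å too long, which counts as a hit.

Now I need charges and bond orders. The bond orders are of Wiberg's kind, in the IAO basis and the charges are IAO charges, at B3LYP-D3(BJ)/def2-SVP. The departing nitrogens come next. The path takes me from N7 with a charge of -0.11 e at the reactant end of the path to N7 with a charge of -0.08 e at the transition state. For its partner it runs from N3 with a charge of -0.10 e at the reactant end of the path to N3 with a charge of -0.07 e at the transition state.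

I turn to the saddle point's bonds. The two breaking bonds stand at C5-N7 with a bond order of 0.57 and N3-C4 with a bond order of 0.58. Around the ring I find C5-N9 with a bond order of 1.24, C4-C6 with a bond order of 1.24 and C6-N9 with a bond order of 1.58. The departing pair has N7-N3 with a bond order of 2.32.

How far has each breaking bond come? C5-N7 has made 37% of its change in bond order, and N3-C4 has made 38% of its change in bond order. Along the path N3-C4 and C5-N7 change together. Along the path the bonds change in one stage. The two breaking bonds have made 38% of their change in bond order on average at the transition state. The blind forecast that the transition state would be central does not hold: this is an early transition state.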